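For the step `[nH]1c(=O)c2c(n(/C=C3\C[C@@H]3[C@H:6]([CH2:5]O)[O:4][C:9](C)=[O:8])cn2)nc1N>>[OH:8][C:9](C)=[O:4].C(/n1cnc2c([nH]c(N)nc12)=O)=C1\[C@H](C1)/[CH:6]=[CH:5]/O`, one bond has to form, O8-H5, and two have to break, O4-C6 and C5-H5. As drawn, the step is a loss of acetic acid from an acetate. Which groups sit on the reacting atoms? In the reactant, O4 links the acetyl carbon C9 to C6, and O8 is the carbonyl oxygen on C9. C5, the neighbour of C6, carries a hydroxyl group and two hydrogens, and H5 is one of these. The drawn molecule also holds a three-membered carbon ring with an exocyclic double bond, and the outer carbon of that double bond stands on a ring nitrogen of a fused bicyclic base. The atoms H5, C5, C6, O4, C9 and O8 make up a chain, with the hydrogen at one terminus and the carbonyl oxygen at the other. The two termini have to bond to each other. The drawn products show what else changes: C9-O8 becomes a single bond, C9-O4 turns into a double bond, and C6-C5 becomes double. One product is acetic acid, and the other is an enol that keeps the ring and the base.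

How long are the three reacting bonds at the saddle point, and how far has each one changed there? For the two bonds that break, the computation returns O4-C6 of length 1.45 Å at the reactant end of the path and C5-H5 measuring 1.09 Å at the reactant end of the path. The saddle point shows O8-H5 of length 1.37 Å and O4-C6 at 2.12 Å and C5-H5 at 1.28 Å. The acetic acid has O8-H5 measuring 0.98 Å at the product end of the path. The Wiberg bond orders stem from GFN2-xTB. The three reacting bonds carry an O8-H5 bond order of 0.32 at the transition state, an O4-C6 bond order of 0.23 and a C5-H5 bond order of 0.50. What do the bonds around C9 look like in the same structure? Here the computed geometry has a C9-O8 bond order of 1.40 and a C9-O4 bond order of 1.51. Between the two carbons of the future enol stands a C6-C5 bond order of 1.35.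

How large is the barrier, and where do the two sides of the step lie relative to each other? For the energies, the measure is gas-phase electronic energy, from the path's first minimum. The neural network potential OrbMol v2 provided both energies and geometries. The potential was trained to match ωB97M-V/def2-TZVPD. A small network taught on like steps at the potential's target DFT level corrected each electronic energy. The calculation gives an activation barrier of 47.7 kcal/mol. For the balance of the step, it arrives at a 4.8 kcal/mol reaction energy between the minima at either end, where the products stay together as one complex. One initial conformer underlies the barrier. Zero-point energy is left out of the electronic energies, and a hydrogen moves in this step.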